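`O=[C:9]=[CH2:3].C[Si](C)(C)[C:5](C)=[C:8]=O>>C[Si](C)(C)[C:5]1(C)[C:9](=O)[CH2:3][C:8]1=O`

`O=[C:9]=[CH2:3].C[C:5](F)=[C:8]=O>>C[C:5]1(F)[C:9](=O)[CH2:3][C:8]1=O`

The pair shown is made of two reactions of a single class: each time, from left to right as drawn, a [2+2] cycloaddition of two ketenes to a cyclobutane-1,3-dione.

In the trimethylsilyl member and the fluoro member alike, the left-hand side holds two ketenes, and one of them is the same molecule: the unsubstituted ketene, with a methylene end C3 doubly bonded to C9, which bears the oxygen. The partner ketene has C5 doubly bonded to C8, which also bears an oxygen, and C5 carries a methyl group and the varied group. The right-hand side of each reaction is one molecule built on a four-membered ring with two ketone groups. Read round that ring, the atoms run C5, C9, C3, C8 and back to C5. C3-C8 forms as a new bond, and C9-C5 forms as a new bond. C3-C9 drops to a single bond, and C5-C8 drops to a single bond. Between the two members one group is changed, the one on C5: a trimethylsilyl group, bonded through silicon, in the trimethylsilyl member, and a single fluorine atom in the fluoro member. On the left-hand side that group sits on the ketene carbon C5, on the right-hand side on the ring carbon C5, and C5 is itself an atom whose bonds change.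

Only the kind of energy changes; level and medium stay B3LYP-D3(BJ)/def2-SVP and the gas phase; lower means further towards the negative; at 1.0 kcal/mol or less apart, two reaction energies are too close to call; structures are not part of the comparison: reactants and products are those of B3LYP-D3(BJ)/def2-SVP, and so are the harmonic frequencies; either member's reaction energy is a difference between the separate, relaxed molecules of the two sides: right-hand side less left-hand side; the conditions behind a free energy are an ideal gas at 1 atm for each molecule, and 298.15 K; two molecules end as one in both reactions: translation and rotation are given up for vibration, a loss of entropy that the free energy counts and the electronic energy does not.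

In electronic energy the trimethylsilyl member shows a reaction energy of -26.6 kcal/mol, the fluoro member one of -34.6 kcal/mol; the difference comes to 8.0 kcal/mol, and the lower value belongs to the fluoro member.

For the reaction energy in free energy the calculation returns -9.4 kcal/mol for the trimethylsilyl member and -18.8 kcal/mol for the fluoro member, so that the fluoro member lies 9.4 kcal/mol lower.

Run the fluoro member's reaction forwards and the trimethylsilyl member's backwards, on paper: the energy of that exchange is the fluoro member's reaction energy less the trimethylsilyl member's.

Between electronic energy and free energy the shifts in reaction energy are +17.2 kcal/mol for the trimethylsilyl member, +15.8 kcal/mol for the fluoro member; that takes the difference from -8.0 kcal/mol to -9.4 kcal/mol: a change of 1.4 kcal/mol.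

The count for this class covers 31 pairs built from 32 reactions: the median sizes are 16.9 kcal/mol for the shift of a reaction energy and 0.5 kcal/mol for the change of a difference; in eight pairs out of ten the change stays at 0.8 kcal/mol or less; of 25 pairs with a lower member in electronic energy, that member is still the lower in free energy in 24, the other one in none, and the call is too close in 1; this pair was itself counted for the class.

If a further pair from the class is to be judged, the difference in electronic energy serves as the estimate in free energy, to within 0.8 kcal/mol eight times out of ten; the ranking is kept in 24 of 25 ranked pairs; a difference changes by 0.5 kcal/mol in the median, a reaction energy on its own shifts by 16.9 kcal/mol: at least twice as much; what is measured is the change of the kind of energy, not the error of the harmonic treatment.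

This pair: a change of 1.4 kcal/mol in the difference, outside the 0.8 kcal/mol that covers eight pairs in ten; the fluoro member stays the lower member, in electronic energy and in free energy.

How often such an estimate holds was counted on some computed cases of the class; for further cases it may hold less often.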